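Start at the metal, with what sits on it. `COC(=O)c1cc([C:3](C2CC2)=[O:1])n2ccccc12.[FeH2:6]<-1<-2(<-[C-]#[O+])<-[P:4](C(C)C)(C(C)C)CC[NH:9]1CC[P:7]2(C(C)C)C(C)C>>COC(=O)c1cc([C@H:3](C2CC2)[O-:1])n2ccccc12.[FeH+:6]<-1<-2(<-[NH:9](CC[P:7]2(C(C)C)C(C)C)CC[P:4]1(C(C)C)C(C)C)<-[C-]#[O+]`. The ligands of Fe6 at the start include carbon monoxide and an amine pincer with two diisopropylphosphino arms. Fe6 also carries the hydrides H6a and H6b, and H9 sits on the amine nitrogen N9. Arrows in the drawing mark ligands that give both electrons of the bond. The other partner is a ketone: C3 carries O1, a cyclopropyl group and an indolizine ring, and that ring carries a methyl ester. The two molecules form one complex at the start. What happens here is a hydride transfer from iron to a carbonyl carbon, which gives an ion pair. By the drawing, C3-H6b forms while Fe6-H6b breaks. The step ends at an ion pair, in which O1 is held by H9 on N9. A neural network potential named OrbMol v2 produced both energies and geometries. All three points were calculated as singlets.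

The forecaster had the structures, the type of step, the method and a remark on the start, and no number. The forecaster judged that the hydrides on Fe6 pushed hard on each other, leaving Fe6-H6b weak and very hydridic, with the electron-rich amine and phosphine donors adding to that push and the lone carbon monoxide only partly offsetting it. It expected easy delivery, with little reorganisation at the metal. It judged the acceptor less eager, as the electron-rich fused ring and the cyclopropyl group both donated into the carbonyl at C3, the cyclopropyl group added some crowding, and the remote ester gave only partial compensation. It reasoned that N9-H9 would hydrogen-bond to O1 and stabilise the developing alkoxide, which mattered greatly in the gas phase, where separating charge was costly. It expected the ion pair to lie uphill, though not steeply, as the strong carbon-hydrogen bond and the relief of mutual hydride strain offset much of the cost of separating charge. It placed the barrier only a little above the ion pair and reasoned that this implied a somewhat late saddle point.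

On to the computed geometries, with the moving hydrogen first. No bond lengths are given for the start and the end, as too few were checked. C3-H6b is 1.64 Å at the top of the barrier. For C3-H6b at the saddle the forecast stood at 1.58 Å, 0.06 Å too short. At the top of the barrier Fe6-H6b is 1.66 Å. For Fe6-H6b in the transition state the forecast was 1.72 Å, 0.06 Å too long. Next comes the part of the forecast that leaned on the amine. At the top of the barrier O1···H9 comes to 1.77 Å. N9-H9 is 1.03 Å at the top of the barrier. At the top of the barrier O1-C3 is 1.26 Å. The remaining contacts around the metal are worth writing down too. Fe6-N9 is 2.06 Å at the top of the barrier. Fe6-P7 is 2.19 Å at the top of the barrier. Fe6-P4 is 2.22 Å at the top of the barrier. At the top of the barrier Fe6-H6a reads 1.55 Å.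

Now for the energies. OrbMol v2 approximates ωB97M-V/def2-TZVPD; a small network trained at this level on similar steps corrected its electronic energies. Zero-point energy is missing from the electronic energies, while a hydrogen moves in this step. Barriers are counted from the starting form, in gas-phase electronic energy. The step takes a climb of 13.8 kcal/mol to the saddle point. One conformer and arrangement of the partners was followed, and a lower one may exist. The guess for the barrier, 12.0 kcal/mol, came out 1.8 kcal/mol too low. Counted from the start, the final form is 7.4 kcal/mol higher. On end minus start the forecaster gave 7.0 kcal/mol, which is 0.4 kcal/mol too low. One last thing to keep in these notes. At the end H6b still bridges to Fe6, a contact that is not drawn.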